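I take the drawing as it stands: `C([N:2](C1CCNCC1)CC)c1c(ccc(Cl)c1)C#N.[CH3:3][Br:6]>>CC[N@@+:2](Cc1cc(Cl)ccc1C#N)(C1CCNCC1)[CH3:3].[Br-:6]`. N2 carries an ethyl group, a methylene group bearing a benzene ring with a chlorine and a cyano group, and a carbon of a saturated ring. That ring has six atoms, and one of them is a second nitrogen. C3 carries three hydrogens and Br6. N2-C3 forms. C3-Br6 breaks. In the product N2 bears four carbon groups and a positive formal charge, and Br6 stands alone as bromide.

In kind, the step is a substitution of halide by a tertiary amine.

What is open? How large is the barrier? In which kind of energy do I quote it? Which zero do I count from?

Before any number I fix the terms: counting starts at the separated molecules, in gas-phase electronic energy, unless noted. The origin of both energies and geometries is a neural network potential named OrbMol v2.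

For this step the saddle point carries a 24.6 kcal/mol barrier in electronic energy above the separate molecules. The path began from a single initial conformer.

Now I leave bare electronic energy and go on to free energy. The treatment after Grimme places each vibration's entropy between that of a harmonic oscillator and that of a free rotor, the softer vibrations nearer the rotor, while zero-point energy and enthalpy stay harmonic. With that treatment the same saddle point carries a 39.4 kcal/mol barrier in free energy (298 K, 1 atm, Grimme's treatment of low modes) above the isolated molecules. Set against the electronic number, free energy instead of electronic energy lifts the barrier counted from the isolated molecules by 14.8 kcal/mol.

Now the zero. The separate molecules are one choice. The two partners also form a minimum of their own, and that is a second choice. Here the saddle point carries a 29.3 kcal/mol barrier in electronic energy above the partners' complex. I compare the two zeros directly: from the complex of the two partners the electronic barrier is 4.7 kcal/mol higher than from the isolated molecules.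

And in free energy? The saddle point shows a 31.8 kcal/mol barrier in free energy above the two partners' complex. The potential was trained to match ωB97M-V in def2-TZVPD.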